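Look at what sits on the reacting atoms in `CC(C)[C:7](C)=[C:9]=O.FC[CH:3]=[O:5]>>CC(C)[C@@:7]1(C)[C:9](=O)[O:5][C@H:3]1CF`: you have a methyl group and an isopropyl group on C7, and a hydrogen and a fluoromethyl group on C3. The step drawn here, read from left to right, is a [2+2] cycloaddition of a ketene with a carbonyl compound to a beta-lactone. What are the two molecules on the left? `C[C:7](=[C:9]=O)C(C)C` is the ketene: C7 is double-bonded to C9, and C9 is double-bonded to its oxygen. `[O:5]=[CH:3]CF` is fluoroacetaldehyde, with C3 double-bonded to O5 and the fluorine on the carbon next to C3. And on the right? `CC(C)[C@@:7]1(C)[C:9](=O)[O:5][C@H:3]1CF` is the beta-lactone, and you can count four atoms in its ring. Which atoms are they? Start at C7, go on to C9, then O5, then C3, and you are back at C7. Which bonds are new? C7-C3 forms between the two carbons, and C9-O5 forms between the central ketene carbon and the aldehyde oxygen. And what is gone? C7-C9 drops to a single bond, and C3-O5 drops to a single bond. What else does the drawing give you? C9 is now the carbonyl carbon of the lactone, and both C7 and C3 are drawn as stereocentres. Electronic energies in the gas phase are used throughout; a reaction energy is the difference between the separate, relaxed molecules of the two sides; only the level of the energy changes: the geometries are those of B3LYP-D3(BJ)/def2-SVP. At B3LYP-D3(BJ)/def2-SVP this step's reaction energy is -37.3 kcal/mol; at B3LYP-D3(BJ)/def2-TZVP it is -28.9 kcal/mol: the reaction energy shifts by +8.4 kcal/mol. In this class, with 383 steps counted, the median shift is +6.3 kcal/mol, with eight of ten between +5.4 kcal/mol and +7.4 kcal/mol; this step is among those counted and lies over that span. For a further step of this class, the class's rule gives its reaction energy at B3LYP-D3(BJ)/def2-TZVP as the one at B3LYP-D3(BJ)/def2-SVP plus 6.3 kcal/mol, allowing 1.1 kcal/mol, as far as that span reaches from the median; the margin is on the shift between the two levels alone, not on how accurate either level is. On this step: -37.3 kcal/mol plus 6.3 kcal/mol gives -31.0 kcal/mol; the calculation at B3LYP-D3(BJ)/def2-TZVP has -28.9 kcal/mol; the difference, 2.1 kcal/mol, is outside the margin. B3LYP-D3(BJ)/def2-TZVP puts this step's reaction energy too high: on the same geometries ωB97M-V/def2-TZVP gives -36.6 kcal/mol.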